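The reactant `O=[CH:6][N:8]1CC(O)[CH2:9]1` is a four-membered ring of one nitrogen and three carbons. A formyl group sits on the ring nitrogen N8, and its carbon C6 is bonded to oxygen, to N8 and to one hydrogen. C9, a ring methylene carbon bonded to N8, bears H9 and another hydrogen; its other ring neighbour is the carbon that carries the hydroxyl group. The reaction as drawn is `O=[CH:6][N:8]1CC(O)[CH2:9]1>>O=[CH2:6].O[C@@H]1C[N:8]=[CH:9]1`. The steps of one class all share one pattern of changing bonds between the same elements; in this step a carbon-hydrogen bond forms, a carbon-hydrogen bond breaks, a carbon-nitrogen bond breaks and a carbon-nitrogen single bond becomes a double bond; the members are steps that start from one molecule, taken from two public data sets and computed anew. In the steps of one class the same bonds change and the same ones share an atom; the members have at most 10 non-hydrogen atoms.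

H9 is the atom that changes partner: C9-H9 breaks and C6-H9 forms, and H9 ends up on the formyl carbon. In the same step N8-C6 breaks, which detaches the formyl carbon and its oxygen from the ring. At the saddle point H9, C6, N8 and C9 form a ring of four atoms. The detached fragment is formaldehyde, `[CH2:6]=O`, in which C6 bears two hydrogens, the former H9 among them, and a double bond to oxygen. The other product is the cyclic imine `O[C@H]1[CH:9]=[N:8]C1`. C9-N8 rises to a double bond within the four-membered ring, where N8 now bears only its two ring bonds and C9 bears a single hydrogen.

One level throughout, B3LYP-D3(BJ)/def2-SVP, gas phase, geometries and harmonic frequencies included; in this class one molecule passes through the saddle point; each barrier is taken from the minimum at the reactant end of the path. A barrier with zero-point energy is the electronic barrier plus the change in the energy that vibrations retain at absolute zero. This step's barrier goes from 93.1 kcal/mol in electronic energy to 89.0 kcal/mol with zero-point energy: by -4.1 kcal/mol. 83 steps of the class are counted: their median correction is -4.1 kcal/mol, and four of five run from -5.1 kcal/mol to -3.6 kcal/mol; this step's correction lies inside that range. An estimate for a further step of the class: its electronic barrier with 4.1 kcal/mol taken off, give or take 1.0 kcal/mol; at least four counted steps in five bear that out. Here: 93.1 kcal/mol less 4.1 kcal/mol leaves 89.0 kcal/mol, against 89.0 kcal/mol computed: 0.0 kcal/mol apart, inside the margin.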